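Notes to self, reactant end of the path, all bonds as drawn: `COC(=O)[C@]1(CO)C[C@H:1]2[N:6]=[N:9][C@:4]1(C)[N:3]=[N:2]2`. Two bridgeheads, C1 and C4. C1 carries one hydrogen, C4 carries a methyl group. Three bridges join them. One is N2 and N3, double-bonded to each other, with N2 on C1 and N3 on C4. One is N6 and N9, also double-bonded to each other, with N6 on C1 and N9 on C4. The third is a two-carbon bridge: a methylene on C1 and, on C4, a quaternary carbon bearing the ester group and the hydroxymethyl group. Any two of the bridges close a six-membered ring.

The whole step as drawn: `COC(=O)[C@]1(CO)C[C@H:1]2[N:6]=[N:9][C@:4]1(C)[N:3]=[N:2]2>>COC(=O)[C@]1(CO)C[CH:1]=[N:6][N:9]=[C:4]1C.[N:2]#[N:3]`. As drawn, from left to right, this step is a retro-Diels-Alder loss of dinitrogen from the bicyclic adduct of an azine and an alkene.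

Reading one side against the other: two bonds break, C4-N3 and N2-C1, and N2 and N3 leave as `N#N`. In the ring that stays, C4-N9 rises to a double bond, C1-N6 rises to a double bond, and N6-N9 drops to a single bond. That ring, `COC(=O)[C@]1(CO)CC=NN=C1C`, has six atoms. The ester group and the hydroxymethyl group stand on the same carbon on both sides, and the drawing changes no bond to them.

Open for now: the place of the transition state on the path, the height of the barrier, and the order in which the two breaking bonds go.

For the numbers from here on, the level is B3LYP-D3(BJ)/def2-SVP in the gas phase and the energies are given in electronic energy, unless something else is named; a barrier is counted from the minimum at the reactant end of the path. Bond orders are Wiberg bond orders in the IAO basis.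

Take the two bonds that tie N2 and N3 to the bridgeheads, C4-N3 and N2-C1: at 4% of the stretch of the path in which the bonds change the electronic energy at B3LYP-D3(BJ)/def2-SVP in the gas phase is 2.4 kcal/mol above the minimum at the reactant end of the path, with C4-N3 at 1.58 Å (bond order 0.87), N2-C1 at 1.53 Å (0.90).

Where does the transition state lie? The transition state lies at 29% of the stretch of the path in which the bonds change. Judged by how far the bond changes have come at the transition state, 41% on average (under 40% early, over 60% late), the transition state is central; the per cent of the stretch says where it lies on the way, which is another measure.

How high is the barrier? The calculation gives a barrier in electronic energy above the minimum at the reactant end of the path at B3LYP-D3(BJ)/def2-SVP in the gas phase that comes to 9.2 kcal/mol. Right beside it stands a barrier in electronic energy above the minimum at the reactant end of the path at ωB97M-V/def2-TZVP//B3LYP-D3(BJ)/def2-SVP in the gas phase that comes to 12.1 kcal/mol.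

Do C4-N3 and N2-C1 change together, or one after the other? Along the path C4-N3 and N2-C1 change together. The path has a single stage.

How far has each of the two come at the transition state? C4-N3 and N2-C1 are about equally far along at the transition state.

Look again at C4-N3 and N2-C1: at 49% of the stretch of the path in which the bonds change the electronic energy at B3LYP-D3(BJ)/def2-SVP in the gas phase is 2.8 kcal/mol above the minimum at the reactant end of the path, with C4-N3 at 2.03 Å (bond order 0.28), N2-C1 at 1.99 Å (0.30).

At 49% of that stretch the path is not yet at its end: the energy there lies 40.3 kcal/mol above the minimum at the product end of the path. The step has a reaction energy in electronic energy between the minima at the two ends of the path at B3LYP-D3(BJ)/def2-SVP in the gas phase that comes to -37.5 kcal/mol.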